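`C=[CH:3][O:7]/[CH:4]=[N:2]\[N:6](C)O`

N6-C3 has to be made and C3-O7 has to be broken in the step `C=[CH:3][O:7]/[CH:4]=[N:2]\[N:6](C)O>>C=[CH:3][N@@+:6](C)(O)/[N:2]=[CH:4]\[O-:7]`. The class of this step gathers steps that start from one molecule, drawn from two public data sets and recomputed alike, in each of which, as here, a carbon-nitrogen bond forms and a carbon-oxygen bond breaks. Of a structure only the changing bonds, and which of them have an atom in common, decide on membership; 10 non-hydrogen atoms is the largest member's size. The reactant `C=[CH:3][O:7]/[CH:4]=[N:2]\[N:6](C)O` is one uncharged open chain. At one end stands a vinyl group, whose inner carbon C3 carries one hydrogen, a double bond to the terminal methylene and a single bond to the oxygen O7. O7 links C3 to C4, a carbon that bears one hydrogen and is drawn with a double bond to N2. N2 has a single bond to N6, the nitrogen at the other end of the chain. N6 is neutral and has three substituents: N2, a methyl group and a hydroxyl group. C3 and N6 share no bond in the reactant, and three atoms, O7, C4 and N2, stand between them along the chain. The product `C=[CH:3][N@@+:6](C)(O)/[N:2]=[CH:4]\[O-:7]` has N6-C3 as its new bond. The vinyl group now stands on N6, which has four substituents and a formal positive charge, while O7, bound to C4 alone, has a formal negative charge. Geometries from B3LYP-D3(BJ)/def2-SVP; on them electronic energies in the gas phase, barriers from the minimum at the reactant end of the path. 29.2 kcal/mol at B3LYP-D3(BJ)/def2-SVP, 28.4 kcal/mol at ωB97M-V/def2-TZVP: this step's barrier moves by -0.8 kcal/mol between the two. For that change the class's median is -0.6 kcal/mol over 120 steps computed alike; eight of ten lie between -2.1 kcal/mol and +3.6 kcal/mol; this step lies inside that span. A median move of -0.6 kcal/mol is less than the scatter around it: the allowance counts for more than the median; what carries over to a next step computed alike is the barrier at B3LYP-D3(BJ)/def2-SVP plus the class's median, with an allowance of 4.2 kcal/mol, as an estimate of the barrier at ωB97M-V/def2-TZVP: it held in eight of ten or more of these steps. On this step itself the barrier at B3LYP-D3(BJ)/def2-SVP lies 0.8 kcal/mol from the one at ωB97M-V/def2-TZVP; the median added brings it to 28.6 kcal/mol, 0.2 kcal/mol away: within the allowance. This step belongs to the 120 steps counted.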